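Note to self, read the drawing before anything else: `C=C/[CH:6]=[N+:1](/C)[O-:2].C[C:4](CO)=[CH2:5]>>C=C[C@@H:6]1[N:1](C)[O:2][CH2:5][C@:4]1(C)CO`. C6 carries the vinyl group and a hydrogen, and it is double-bonded to N1. N1 carries a methyl group and O2, with a formal positive charge on N1 and a formal negative charge on O2. On the partner, C4 bears a methyl group and a hydroxymethyl group, while C5 is a methylene end. As drawn, from left to right, this step is a 1,3-dipolar cycloaddition of a nitrone to an alkene. The new bonds are C6-C4 and O2-C5. The product is a five-membered ring of N1, O2, C5, C4 and C6, and C4 is now a quaternary centre beside the tertiary C6.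

From the structures one would expect the methyl and hydroxymethyl groups on C4 to push the barrier up relative to a terminal alkene. The forecaster reasoned that trading two pi bonds for two sigma bonds should make the step clearly downhill. It also expected the vinyl group to lose part of its conjugation with the dipole, and that loss should trim the energy released. The adjacent quaternary and tertiary centres in the ring should trim it further.

Now to how high the step really is. Unless something else is named, barriers are counted from the separated molecules and given in electronic energy, in the gas phase, at ωB97M-V/def2-TZVP//B3LYP-D3(BJ)/def2-SVP. The calculation finds a 19.6 kcal/mol barrier at ωB97M-V/def2-TZVP//B3LYP-D3(BJ)/def2-SVP in the gas phase, in electronic energy, above the separated molecules. The blind forecast of 19.5 kcal/mol for the barrier in electronic energy above the separated molecules at ωB97M-V/def2-TZVP//B3LYP-D3(BJ)/def2-SVP in the gas phase came out 0.1 kcal/mol too low, which counts as a hit.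

That one saddle point carries several honest numbers, so I go through the kinds of energy in turn. The first correction gives a 21.2 kcal/mol barrier at ωB97M-V/def2-TZVP//B3LYP-D3(BJ)/def2-SVP in the gas phase, in electronic energy with zero-point energy, above the separated molecules. The enthalpy of activation is the difference in enthalpy between the transition state and the reactants. For this step the figure is a 20.4 kcal/mol barrier at ωB97M-V/def2-TZVP//B3LYP-D3(BJ)/def2-SVP in the gas phase, in enthalpy, above the separated molecules. The next rung is a 34.8 kcal/mol barrier at ωB97M-V/def2-TZVP//B3LYP-D3(BJ)/def2-SVP in the gas phase, in free energy (harmonic, 1 atm), above the separated molecules. Swapping the treatment of the low modes gives a 35.1 kcal/mol barrier at ωB97M-V/def2-TZVP//B3LYP-D3(BJ)/def2-SVP in the gas phase, in free energy (low modes after Grimme, 1 atm), above the separated molecules. Changing the standard state leaves a 32.9 kcal/mol barrier at ωB97M-V/def2-TZVP//B3LYP-D3(BJ)/def2-SVP in the gas phase, in free energy (harmonic, 1 M), above the separated molecules and a 33.2 kcal/mol barrier at ωB97M-V/def2-TZVP//B3LYP-D3(BJ)/def2-SVP in the gas phase, in free energy (low modes after Grimme, 1 M), above the separated molecules.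

Next, keep the structures and change the method. On the geometries optimised at B3LYP-D3(BJ)/def2-SVP, the saddle point's and those of the minima on both sides, the barrier in electronic energy above the separated molecules in the gas phase comes to 15.3 kcal/mol at B3LYP-D3(BJ)/def2-SVP, 15.1 kcal/mol at M06-2X/6-31G(d), 20.9 kcal/mol at M06-2X/def2-TZVP and 19.6 kcal/mol at ωB97M-V/def2-TZVP. Setting the levels in pairs, set against B3LYP-D3(BJ)/def2-SVP, M06-2X/6-31G(d)//B3LYP-D3(BJ)/def2-SVP moves the barrier, counted from the separated molecules, by 0.2 kcal/mol: the two values count as about the same; both barriers are in electronic energy in the gas phase. In the second pair, set against B3LYP-D3(BJ)/def2-SVP, M06-2X/def2-TZVP//B3LYP-D3(BJ)/def2-SVP raises the barrier, counted from the separated molecules, by 5.6 kcal/mol; both barriers are in electronic energy in the gas phase.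

Solvent comes last. Starting with the polar medium, the barrier, counted from the separated molecules, rises by 3.3 kcal/mol on the way from the gas phase into a conductor-like polarizable continuum model of acetonitrile, at B3LYP-D3(BJ)/def2-SVP, in electronic energy. Likewise, the barrier, counted from the separated molecules, rises by 3.1 kcal/mol on the way from the gas phase into the SMD (solvation model based on density) continuum model of acetonitrile, at B3LYP-D3(BJ)/def2-SVP, in electronic energy. Switching the medium, the barrier, counted from the separated molecules, rises by 1.8 kcal/mol on the way from the gas phase into a conductor-like polarizable continuum model of toluene, at B3LYP-D3(BJ)/def2-SVP, in electronic energy. Also, the barrier, counted from the separated molecules, rises by 2.2 kcal/mol on the way from the gas phase into the SMD (solvation model based on density) continuum model of toluene, at B3LYP-D3(BJ)/def2-SVP, in electronic energy.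

Last, where the step leads. The path ends with a reaction energy of -22.8 kcal/mol at ωB97M-V/def2-TZVP//B3LYP-D3(BJ)/def2-SVP in the gas phase, in electronic energy, between the minima at the two ends of the path. Its companion is a reaction energy of -15.2 kcal/mol at B3LYP-D3(BJ)/def2-SVP in the gas phase, in electronic energy, between the minima at the two ends of the path. The overall figure is a reaction energy of -31.6 kcal/mol at ωB97M-V/def2-TZVP//B3LYP-D3(BJ)/def2-SVP in the gas phase, in electronic energy, between the separate, relaxed molecules of the two sides. The blind forecast of -28.0 kcal/mol for the reaction energy in electronic energy between the separate, relaxed molecules of the two sides at ωB97M-V/def2-TZVP//B3LYP-D3(BJ)/def2-SVP in the gas phase came out 3.6 kcal/mol too high.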